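Take the bonds that have to be made and broken, and read them by their atom labels off this reaction: `O=[c:7]1[o:4][n:8][c:2](-[c:6]2ccc(-c3ccccc3Cl)cc2)[o:1]1>>O=[C:7]=[O:4].Clc1ccccc1-c1cc[c:6]([N:8]=[C:2]=[O:1])cc1`. The step drawn here, read from left to right, is a loss of carbon dioxide from a dioxazolone to an isocyanate (the Lossen type).

Which bonds change, then? One bond forms: C6-N8. Three bonds break: C6-C2, N8-O4 and C7-O1. C2-O1 rises to a double bond, and O4-C7 rises to a double bond as well.

What are you looking at on the left? The reactant is one neutral molecule built around a five-membered ring. Go round that ring and you meet C7, O4, N8, C2 and O1, and O1 closes back onto C7. C7 is a carbonyl carbon: it carries an exocyclic oxygen by a double bond and stands between the two ring oxygens, O4 and O1. O4 is bonded to N8, so the ring holds a nitrogen-oxygen single bond. N8 bears nothing beyond its two ring neighbours. C2 is bonded to N8 and O1 and, outside the ring, to C6.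

And what is C6? It is a carbon of a benzene ring. The position para to C6 holds a second benzene ring, with a chlorine ortho to the bond between the two rings. That chlorine and the second ring stay as they are on both sides of the arrow.

What do you have on the right? Two molecules, and the five-membered ring is gone. C7 now bears two doubly bonded oxygens, as carbon dioxide. In the other molecule the benzene ring stands on nitrogen through the new C6-N8 bond, and C2 is doubly bonded to both N8 and O1.

Geometries from B3LYP-D3(BJ)/def2-SVP; on them electronic energies in the gas phase, barriers from the reactant at its lowest located minimum. From M06-2X/def2-TZVP to ωB97M-V/def2-TZVP this step's barrier goes from 49.9 kcal/mol to 45.1 kcal/mol: by -4.8 kcal/mol. The 132 steps of its class computed alike show -4.2 kcal/mol in the median for that change, eight of ten between -4.8 kcal/mol and -3.6 kcal/mol: this step lies at the lower edge of that span. What to allow for on a next step of this class computed alike: 0.6 kcal/mol around the barrier at M06-2X/def2-TZVP with the class's median added, as in eight of ten or more of these steps. Held against this step: the sum, 45.7 kcal/mol, lies 0.6 kcal/mol from the barrier at ωB97M-V/def2-TZVP, 45.1 kcal/mol: inside the allowance.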